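What the forecaster could see was what a synthetic chemist sees on a scheme: the structures, the bonds that change, the level and the medium. Hidden from view were every energy, every distance and every bond order of the calculation. The step is drawn like this: `C[C:1](=[O:7])[CH:4]=[C:8]=[O:10].FC(F)(F)c1cccc([CH:9]=[O:3])c1>>C[C:1]1=[CH:4][C:8](=[O:10])[O:3][C@H:9](c2cccc(C(F)(F)F)c2)[O:7]1`. The step drawn here, read from left to right, is a [4+2] cycloaddition of an alpha-oxoketene with a carbonyl compound to a 1,3-dioxin-4-one. Partner A is `C[C:1](=[O:7])[CH:4]=[C:8]=[O:10]`, which bears C1, C4, O7, C8 and O10, and partner B is `[O:3]=[CH:9]c1cccc(C(F)(F)F)c1`, which bears O3 and C9.

Walk along partner A from the left. A methyl group sits on C1, C1 carries O7 as a ketone oxygen, C1 is joined to C4, and C4 is double-bonded to C8, the central carbon of the ketene, which ends in O10. Partner B is an aldehyde: C9 is double-bonded to O3 and carries one hydrogen and a benzene ring, and that ring bears a trifluoromethyl group in the meta position. Two bonds form, O7-C9 and C8-O3. The product carries a six-membered ring with two oxygens in it. In the drawn product C9 holds both O3 and O7, along with its hydrogen and its benzene ring. On the way C1-C4 rises to a double bond, while O7-C1, C4-C8 and C9-O3 each drops to a single bond. O10 stays outside the ring as a carbonyl oxygen on C8, and the methyl group stays on C1.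

From the drawing alone, how high is the climb, and what does the top of it look like? The forecaster reasoned that C8 would be the most electrophilic site in the system. It reasoned that O3 would be the natural nucleophile toward that carbon. It judged O7 a weak nucleophile toward C9. It therefore expected C8-O3 to be fairly short at the transition state, and it expected O7-C9 to be still long there. The forecaster thought that partner A would be a high-energy, very reactive molecule. It argued that conjugation along the chain of partner A should keep the barrier in check. It expected the trifluoromethyl group to weaken O3 as a nucleophile and to add to the barrier. The same group was thought to make C9 more electrophilic and to help the trailing contact. The forecaster pictured one bond substantially made and the other only beginning. It concluded that overall progress would be intermediate, and it concluded that the transition state would be central.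

Now for the calculation, and for the height of the climb. Unless something else is named, an energy here is an electronic energy at ωB97M-V/def2-TZVP on geometries from B3LYP-D3(BJ)/def2-SVP in the gas phase, and a barrier is counted from the separated molecules. With the saddle point and the minima on both sides kept as optimised at B3LYP-D3(BJ)/def2-SVP, the barrier in electronic energy above the separated molecules in the gas phase comes to 4.0 kcal/mol at B3LYP/6-31G(d), 4.9 kcal/mol at ωB97X-D/6-311+G(d,p) and 3.7 kcal/mol at ωB97M-V/def2-TZVP. The blind forecast of 15.0 kcal/mol for the barrier in electronic energy above the separated molecules at ωB97M-V/def2-TZVP//B3LYP-D3(BJ)/def2-SVP in the gas phase came out 11.3 kcal/mol too high. For the step from end to end the calculation has a reaction energy of -28.7 kcal/mol in electronic energy between the separate, relaxed molecules of the two sides at ωB97M-V/def2-TZVP//B3LYP-D3(BJ)/def2-SVP in the gas phase.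

Next come the distances across the two new contacts. The optimised structure has O7-C9 at 2.23 Å at the transition state, beside O7-C9 at 1.43 Å at the product end of the path. The blind forecast of 2.35 Å for O7-C9 at the transition state came out 0.12 Å too long, which counts as a hit. The second contact shows C8-O3 at 2.03 Å, beside C8-O3 at 1.39 Å at the product end of the path. The blind forecast of 1.80 Å for C8-O3 at the transition state came out 0.23 Å too short.

How far has the rearrangement got at this point? By bond order is meant the Wiberg bond order in the IAO basis, by charge the IAO charge, at B3LYP-D3(BJ)/def2-SVP. The new contacts stand with O7-C9 with a bond order of 0.15 at the transition state and C8-O3 with a bond order of 0.24. The chain of partner A carries C1-C4 with a bond order of 1.18, O7-C1 with a bond order of 1.66 and C4-C8 with a bond order of 1.47. Beside them stand C9-O3 with a bond order of 1.65 and C8-O10 with a bond order of 2.03. As for the charge passing between the two molecules, partner A has taken up 0.07 e of charge at the transition state, and partner B has given up 0.07 e of charge at the transition state. Put as progress along the path, O7-C9 has made 15% of its change in bond order at the transition state, and C8-O3 has made 25% of its change in bond order. On average the two forming bonds stand at 20% of their change in bond order. The blind forecast that the transition state would be central does not hold: this is an early transition state.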